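Start with the groups at the reacting atoms, as drawn in `C[C@@]1(C2CC2)C[C@:4]2(C)[N:2]=[CH:7][C@H:9]1[N:6]=[N:5]2>>C[C@@]1(C2CC2)C[C:4](C)=[N:2][CH:7]=[CH:9]1.[N:6]#[N:5]`: C4 carries a methyl group, and C9 carries one hydrogen and is bonded to a quaternary carbon that holds a second methyl group and a cyclopropyl group. The step drawn here, read from left to right, is a retro-Diels-Alder loss of dinitrogen from the bicyclic adduct of an azine and an alkene.

Now the reactant, `C[C@@:4]12C[C@@](C)(C3CC3)[C@@H:9]([CH:7]=[N:2]1)[N:6]=[N:5]2`, atom by atom. It is a bicyclic molecule with C4 and C9 as its bridgeheads, and three bridges of two atoms each run between them. One bridge is N5 and N6, joined by a double bond, with N5 on C4 and N6 on C9. A second bridge is N2 and C7, also joined by a double bond, with N2 on C4 and C7 on C9. The third bridge is all carbon: a methylene group on C4 and the quaternary carbon on C9.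

Neighbours, then. C4 has no hydrogen: it is bonded to the methyl carbon, the methylene carbon, N2 and N5. C9 is bonded to its hydrogen, C7, N6 and the quaternary carbon. C7 holds one hydrogen and no other group. The methylene group stands between C4 and the quaternary carbon, so the cyclopropyl group is two bonds from C9 and three bonds from C4.

Which bonds change? Two bonds break: C4-N5 and N6-C9. Each of them ties a bridgehead to the nitrogen bridge, so that bridge leaves as dinitrogen, `[N:6]#[N:5]`. As drawn, N5-N6 rises to a triple bond. In the remaining carbon and nitrogen skeleton, C4-N2 rises to a double bond, C9-C7 rises to a double bond, and C7-N2 drops to a single bond.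

The other product, `C[C:4]1=[N:2][CH:7]=[CH:9][C@](C)(C2CC2)C1`, is a single six-membered ring, and the methyl and cyclopropyl groups stay on the quaternary carbon. In that ring C4 still bears its methyl group and C9 still bears its hydrogen.

A bond's progress is the share made of its change in Wiberg bond order from end to end of the path; the energies, electronic, in the gas phase, at B3LYP-D3(BJ)/def2-SVP, count from the minimum at the reactant end of the path. 6.6 kcal/mol is the barrier, -37.8 kcal/mol the reaction energy. The saddle point in numbers: C4-N5 1.80 Å (bond order 0.57) and N6-C9 1.84 Å (bond order 0.57). The 376 steps of its class, computed alike, have a median of 39% for how far the two breaking bonds have come at the saddle point, and eight of ten lie between 36% and 42%; here it is 38% on the mean: this step lies inside that span. Of these steps the half with a reaction energy of -35.3 kcal/mol or under has its saddle points at a median of 38%, the other half at 39%: within a point of each other: in this class the two halves do not part; this step is of the more downhill half. Its class beside two others computed alike, in the order of their median reaction energies; each gives that median and the median of how far the bonds have come at the saddle points: this step's own class, 376 steps: -35.3 kcal/mol, 39%; 68 steps of the kind a 1,3-dipolar cycloaddition of a nitrone to a nitrile: -16.6 kcal/mol, 40%; 72 steps of the kind a [3,3]-sigmatropic shift of an allylic azide (Winstein rearrangement): +3.5 kcal/mol, 52%. Eight of ten or more of the steps of this step's class keep within 3 points of its median; allow for as much on a next step of the class.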